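The structure is `CCNC(=O)c1[nH]c2c(=O)n(C)[cH:1][c:10](-[c:2]3[cH:4]c(C(=O)O)cc[c:5]3[O:9]c3c(C)cccc3C)[c:3]2[cH:6]1`. At one end of the drawing an ethyl group sits on an amide nitrogen, and the amide carbonyl is attached to a pyrrole ring. That ring is fused to a pyridone ring whose nitrogen bears a methyl group, and the pyridone carbon C10 is bonded to C2 of a benzoic acid ring, which also carries O9 and, through it, a phenyl ring with methyl groups on the carbons beside the oxygen. The source of both geometries and energies is a neural network potential, OrbMol v2. The moving part is the bond C10-C2. The step is the passage of two joined aromatic rings through one plane. Next to the axis, C3 belongs to a fused ring, C1 bears a hydrogen, C5 bears an ether oxygen and C4 bears a hydrogen. In the flat form C3 lines up with C4, and C1 with C5. A second flat form, C3 beside C5, was left out.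

Working from the drawing and the motion alone, the forecaster saw one hindered side and one open side on each ring, and took the pyrrole hydrogen H6 for a peri group that was milder than in a naphthalene, because its ring splayed it away from the moving bond. On the benzene ring the bulky aryloxy oxygen O9 was the main obstacle, and the flat form in question kept the larger partners apart by pairing H6 with H4 and H1 with O9. The H6 to H4 contact was judged to cost somewhat more than an ordinary biphenyl hydrogen contact. The O9 to H1 contact looked tight but partly relieved, since the electron-poor H1 beside the ring nitrogen was weakly attracted to oxygen and the C5-O9 bond was free to bend away. The dimethylphenyl group, standing roughly perpendicular to its ring, could swing clear and was thought to add little directly. Conjugation between the rings offered slight help in the flat form, and the acid and amide groups seemed too remote to matter. The forecaster therefore settled on a modest barrier, somewhat above that of plain biphenyl, and on a start twisted slightly beyond biphenyl, with some stabilising contact between the aryloxy ring and the bicycle.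

The potential was trained to match ωB97M-V with def2-TZVPD. The calculation gives the geometry first. The twist about C10-C2 is about 45° in the starting form, 0° at the top of the barrier and about 50° in the final form. For the twist at the start the guess stood at 50°, about 5° too wide. The dihedral angle C3-C10-C2-C5 measures 180° at the top of the barrier. C10-C2 is 1.48 Å in the starting form, 1.49 Å at the top of the barrier and 1.48 Å in the final form. The angle C10-C2-C5 runs from 123° in the starting form to 126° at the top of the barrier and to 122° in the final form. Where C3 passes C4, H6···H4 closes to 1.71 Å at the top of the barrier. At the top of the barrier, where C1 meets C5, H1···O9 is down to 1.97 Å. Gas-phase electronic energy is meant, counted from the starting minimum. The passage takes a climb of 6.4 kcal/mol to the saddle point. The barrier rests on one initial conformer. The guess for the barrier, 4.8 kcal/mol, came out 1.6 kcal/mol too low. The end minus the start is 0.1 kcal/mol, too little to call one the lower.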